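`[CH:1]#[N+:7][CH2-:6].COC(OC)[C:2]#[CH:4]>>COC(OC)[C:2]1=[CH:4][CH:1]=[N:7][CH2:6]1`

`[CH:1]#[N+:7][CH2-:6].N#Cc1cccc([C:2]#[CH:4])c1>>N#Cc1cccc([C:2]2=[CH:4][CH:1]=[N:7][CH2:6]2)c1`

One class holds both reactions shown: taken from left to right as drawn, either one is a 1,3-dipolar cycloaddition of a nitrile ylide to an alkyne.

The dimethoxymethyl member and the 3-cyanophenyl member differ in one group, the substituent on C2 of the alkyne. On the left-hand side of each reaction stand two molecules. One is the nitrile ylide, with a triple bond from C1 to the positively charged N7 and the negatively charged methylene carbon C6 on N7. The other is a terminal alkyne, whose triple bond joins C2 to C4, with hydrogen on C4. On the right-hand side stands one molecule, a five-membered ring of C2, C4, C1, N7 and C6 that carries no formal charge. Its new bonds are C1-C4 and C6-C2. The two triple bonds of the left-hand side are gone: C4-C2 is a double bond in the ring, and the ylide's triple bond is a carbon-nitrogen double bond. On both sides the varied group stands on C2, an atom whose bonds change. In the dimethoxymethyl member, C2 carries a carbon that bears two methoxy groups. In the 3-cyanophenyl member, C2 carries a phenyl ring, and the cyano group stands at the meta position of that ring.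

For both members the reaction energy is taken between the separate, relaxed molecules of the two sides, right-hand side less left-hand side; neither kind of energy has structures of its own: structures and harmonic frequencies are those of B3LYP-D3(BJ)/def2-SVP; neither the level nor the medium changes: each number is a reaction energy at B3LYP-D3(BJ)/def2-SVP in the gas phase; lower means more negative or less positive, and a lower member is named only where the two differ by more than 1.0 kcal/mol; the conditions behind a free energy are an ideal gas at 1 atm for each molecule, and 298.15 K; a product that is one molecule has less free motion than the two reactants had, and only the free energy counts that loss of entropy.

For the reaction energy in electronic energy the calculation returns -96.6 kcal/mol for the dimethoxymethyl member and -93.7 kcal/mol for the 3-cyanophenyl member, so that the dimethoxymethyl member lies 2.9 kcal/mol lower.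

Taken in free energy, the reaction energy is -77.5 kcal/mol in the dimethoxymethyl member's case and -74.9 kcal/mol in the 3-cyanophenyl member's, so that the dimethoxymethyl member lies 2.6 kcal/mol lower.

The difference, the 3-cyanophenyl member's reaction energy less the dimethoxymethyl member's, is what a formal exchange would cost or give: the 3-cyanophenyl member's reaction forwards together with the dimethoxymethyl member's backwards.

The dimethoxymethyl member's reaction energy shifts by +19.1 kcal/mol between electronic energy and free energy; the 3-cyanophenyl member's shifts by +18.8 kcal/mol; the difference between the two changes by 0.3 kcal/mol, from +2.9 kcal/mol to +2.6 kcal/mol.

Within the class (175 counted pairs from 187 reactions), a pair's difference changes by a median of 0.4 kcal/mol, against 19.3 kcal/mol for a reaction energy alone, both as sizes; in eight pairs out of ten the change is 0.8 kcal/mol or less; a lower member can be named in electronic energy in 99 pairs: in free energy the same member is lower in 82, the other in none, and the call is too close in 17; this pair is part of that count.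

If the pair is a new one of this class, estimate the difference in free energy by the one in electronic energy; eight times out of ten the two lie within 0.8 kcal/mol; the lower member stays the lower in 82 of 99 pairs that can be ranked; for a single reaction energy the median shift is 19.3 kcal/mol, two times the difference's 0.4 kcal/mol or more; the counts compare one setting with the other and give no verdict on the harmonic treatment.

In this pair the difference changes by 0.3 kcal/mol, within the rule's 0.8 kcal/mol; and the dimethoxymethyl member keeps the lower reaction energy from electronic energy to free energy.

How often such an estimate holds was counted on some computed cases of the class; for further cases it may hold less often.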